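Drawn out, the step is `C[C:9]#[N+:1][S-:3].CO[C:5]#[CH:2]>>CO[c:5]1[c:9](C)[n:1][s:3][cH:2]1`. On one partner a methyl group sits on C9, and C9 is joined by a triple bond to N1, which carries a formal positive charge. Beyond N1 stands S3, with a formal negative charge and N1 as its single neighbour. On the other partner C5 and C2 share a triple bond. C5 bears the methoxy group through its oxygen, and C2 bears one hydrogen. The reacting atoms are thus flanked by a methyl group at one end of the chain, by bare sulfur at the other, and by methoxy and hydrogen on the alkyne.

Which ends meet? The labels answer that. C9-C5 forms, joining the carbon with the methyl group to the carbon with the methoxy group. S3-C2 forms, joining the sulfur to the carbon with the hydrogen. Two bonds form in this one step, and none breaks.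

What becomes of the two triple bonds? C9-N1 and C5-C2 are triple as drawn on the left, and on the right both are bonds of a ring. The nitrogen-sulfur link stays in place, now as a ring bond as well.

What does the product look like? It is a five-membered ring of three carbons, one nitrogen and one sulfur, and it carries no formal charge. Going round it, the atoms run C5, C9, N1, S3, C2 and back to C5. The methoxy and methyl groups stand on neighbouring ring carbons, and the hydrogen has stayed on C2. Every heavy atom of both partners is still there, so the product is a plain union of the two.

How high is the pass between these structures?

No structure was relaxed in a solvent: each number there rests on single points at the gas-phase geometries and is set against the gas phase; energies are electronic, at B3LYP-D3(BJ)/def2-SVP, the barrier counted from the complex of the two partners; 0.5 kcal/mol or less counts as about the same.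

The calculation gives the step a barrier of 12.9 kcal/mol in the gas phase.

The conductor-like model raises the barrier by 2.2 kcal/mol in acetonitrile and raises it by 1.1 kcal/mol in toluene.

SMD raises the barrier by 2.2 kcal/mol in acetonitrile and raises it by 1.3 kcal/mol in toluene.

The conductor-like model and SMD lie within 0.5 kcal/mol of each other in the barrier, for each solvent.

The charges are IAO charges.

The labelled atoms are C9, N1 and S3 of the one partner and C5 and C2 of the other: C9-C5 and S3-C2 form at them, and the triple bonds C9-N1 and C5-C2 of the drawn partners become ring bonds.

The labelled atoms bear 0.11 e less charge, whatever its sign, at the transition state than at the reactant end of the path.

Take 100 steps computed alike whose labelled atoms bear over 0.10 e less charge, signs aside, at the transition state: acetonitrile in the conductor-like model lowers the barrier in 31 of them, leaves it about the same in 36 and raises it in 33; this step is among the 33 with the higher barrier; in SMD acetonitrile raises this step's barrier.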